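The forecaster pictured a long conjugated chain with a halogenated alkene at one end and a methyl group at the other. Reactant and product as drawn, left to right: `F/C=C(Cl)/[CH:1]=[CH:5]\[CH:2]=[CH:9]/[CH3:7]>>F/C=C(\Cl)[CH2:1]/[CH:5]=[CH:2]\[CH:9]=[CH2:7]`. As drawn, from left to right, this step is a [1,5]-sigmatropic hydrogen shift.

Reading the drawing for my own notes: the chain runs C7, C9, C2, C5, C1, and C1 carries the alkene that bears chlorine and fluorine. H7 sits on the methyl carbon C7 in the reactant and on C1 in the product. The H7-C7 bond breaks and the H7-C1 bond forms. C7-C9 and C2-C5 rise to double bonds, while C9-C2 and C5-C1 drop to single bonds.

The forecaster reasoned that sharing the hydrogen between two carbons would be costly. It reasoned that the transition state would give up part of the reactant's extended conjugation and that this would add to the cost. The forecaster argued that the saturated carbon C1 would cut the new diene off from the halogenated alkene. It expected a clearly uphill step for that loss of conjugation. An uphill step should push the transition state toward the product side. The forecaster concluded that the transition state would be late. The forming bond to C1 should then be a little shorter than the breaking bond to C7.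

Now the calculation, starting with the arriving hydrogen. The optimised structures have H7-C1 at 1.10 Å at the product end of the path and H7-C1 at 1.45 Å at the transition state. The forecast of 1.39 Å for H7-C1 is 0.06 Å shorter than the calculated value and counts as a hit.

On to the bond that is given up, where the path opens with H7-C7 at 1.10 Å at the reactant end of the path and reaches H7-C7 at 1.42 Å at the transition state. The forecast of 1.45 Å for H7-C7 is 0.03 Å longer than the calculated value and counts as a hit. H7-C1 at the transition state, 1.45 Å, and H7-C7, 1.42 Å, are about the same.

Lengths alone leave open how far each bond has come, so bond orders are the next thing to write down. For these notes, by bond order is meant the Wiberg bond order in the IAO basis, by charge the IAO charge, at B3LYP-D3(BJ)/def2-SVP. The saddle point has a bond order of 0.44 for H7-C1 at the transition state and a bond order of 0.47 for H7-C7. H7-C1 has made 47% of its change in bond order, and H7-C7 has made 51% of its change in bond order. On average the two forming and breaking bonds stand at 49% of their change in bond order, with a synchronicity of 0.96 at the transition state. The blind forecast that the transition state would be late does not hold: this is a central transition state. H7-C7 and H7-C1 are about equally far along at the transition state, and along the path H7-C7 and H7-C1 change together. The path runs in one stage.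

What about the carbon chain at that same point? Its bonds show a bond order of 1.41 for C7-C9 at the transition state and a bond order of 1.51 for C2-C5. Beside them stand a bond order of 1.42 for C9-C2 and a bond order of 1.30 for C5-C1.

That leaves the height of the climb, and the convention goes down here: energies are given in free energy (harmonic, 1 M) at B3LYP-D3(BJ)/def2-TZVP//B3LYP-D3(BJ)/def2-SVP in the gas phase, unless something else is named, and a barrier is counted from the reactant at its lowest located minimum. One check on the medium comes along: going from the gas phase to the SMD (solvation model based on density) continuum model of acetonitrile at B3LYP-D3(BJ)/def2-SVP, in electronic energy, moves the barrier, counted from the reactant at its lowest located minimum, by 0.8 kcal/mol, which counts as about the same. A second one, for the other solvent: going from the gas phase to the SMD (solvation model based on density) continuum model of toluene at B3LYP-D3(BJ)/def2-SVP, in electronic energy, moves the barrier, counted from the reactant at its lowest located minimum, by 0.5 kcal/mol, which counts as about the same. Back in the gas phase, across the levels, with the saddle point and the minima on both sides kept as optimised at B3LYP-D3(BJ)/def2-SVP, the barrier in free energy (harmonic, 1 M) above the reactant at its lowest located minimum in the gas phase comes to 36.1 kcal/mol at B3LYP-D3(BJ)/def2-SVP, 38.0 kcal/mol at B3LYP-D3(BJ)/6-31G(d), 35.2 kcal/mol at PBE0-D3(BJ)/def2-TZVP, 38.3 kcal/mol at ωB97M-V/def2-TZVP and 37.5 kcal/mol at B3LYP-D3(BJ)/def2-TZVP. The blind forecast of 39.0 kcal/mol for the barrier in free energy (harmonic, 1 M) above the reactant at its lowest located minimum at B3LYP-D3(BJ)/def2-TZVP//B3LYP-D3(BJ)/def2-SVP in the gas phase lies 1.5 kcal/mol over the calculated value and counts as a hit.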